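`CC[C:9]#[N+:6][CH2-:2].C[N:4]=[CH2:8]`

An ethyl group sits on C9 of the ylide `CC[C:9]#[N+:6][CH2-:2]`, and a methyl group sits on N4 of the imine `C[N:4]=[CH2:8]`; the product drawn from these two is `CC[C:9]1=[N:6][CH2:2][N:4](C)[CH2:8]1`. The step drawn here, read from left to right, is a 1,3-dipolar cycloaddition of a nitrile ylide to an imine. In the ylide, C9 is triple-bonded to N6, which carries a formal positive charge, and N6 is joined to C2, a methylene carbon with a formal negative charge. In the imine, N4 is double-bonded to C8, a methylene end. The product is a neutral molecule with a five-membered ring made of C9, N6, C2, N4 and C8. Two bonds are new: C9-C8 and C2-N4. No bond breaks as drawn. C8-N4 drops to a single bond, and the link between C9 and N6 is a double bond on the product side. Each reaction energy is taken between the separate, relaxed molecules of the two sides; all energies are electronic energies in the gas phase; the two levels differ in how the energy is computed, not in the structures: the geometries are those of B3LYP-D3(BJ)/def2-SVP. For this step the calculation gives a reaction energy of -59.2 kcal/mol at B3LYP/def2-SVP and of -64.8 kcal/mol at B3LYP-D3(BJ)/def2-SVP; the shift is -5.6 kcal/mol. Among the 45 steps counted for this class, the median shift is -6.8 kcal/mol and eight of ten fall between -8.8 kcal/mol and -5.6 kcal/mol; among those counted, this step lies at the upper end of that span. As to a further step of the class, the reaction energy at B3LYP-D3(BJ)/def2-SVP is estimated as the one at B3LYP/def2-SVP less 6.8 kcal/mol, usually to within 2.0 kcal/mol, that span's farthest reach from its median; that margin is on the change of level alone. Worked on this step, -59.2 kcal/mol less 6.8 kcal/mol makes -66.0 kcal/mol; the calculation at B3LYP-D3(BJ)/def2-SVP has -64.8 kcal/mol, a gap of 1.2 kcal/mol, inside the margin.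

How often such an estimate holds was counted on some computed cases of the class; for further cases it may hold less often.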